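Notes to self on one cycloaddition, forecast against calculation. The forecaster reasoned that both reacting molecules should be electron-poor. On one side it saw the ester group and the cyano group on the carbon that carries the two nitrogens. On the other it saw the aldehyde on the alkene. It reasoned that the frontier gap would be wide in either direction, so that the barrier should sit above that of an ordinary addition of this type. It also thought, mistakenly, that the two groups on the carbon should destabilise that molecule, which would bring the barrier back down somewhat; in fact such acceptor groups stabilise a diazo compound. For the geometry the forecaster argued that the substituted carbon should be the nucleophilic end toward the unsubstituted alkene terminus. It assumed that carbon-carbon bonds would form from a larger distance than carbon-nitrogen bonds. It expected an uneven saddle point with the carbon-carbon contact closer to its final length than the nitrogen-carbon contact. The forecaster pictured a nitrogen chain that would still be close to linear and an alkene that would be only slightly pyramidalised. The forecaster judged that the barrier and the energy released on ring closure should put the saddle point in the middle of the path, so its guess was central.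

Now the structures as drawn, for my own bookkeeping. The whole reaction is `COC(=O)[C:3](C#N)=[N+:5]=[N-:2].O=C[CH:6]=[CH2:8]>>COC(=O)[C@@:3]1(C#N)[N:5]=[N:2][C@H:6](C=O)[CH2:8]1`. Names for the rest of these notes: partner A is `COC(=O)[C:3](C#N)=[N+:5]=[N-:2]`, which bears N2, C3 and N5, and partner B is `[CH2:8]=[CH:6]C=O`, which bears C6 and C8. C3-C8 forms and N2-C6 forms, so a five-membered ring closes in the product, with the ester group and the cyano group both on C3 and the aldehyde on C6. C8-C6 and C3-N5 each drop to a single bond in the drawing.

Geometry comes next. The optimised saddle point has a C3-C8 distance of 2.12 Å at the transition state. On that carbon-carbon contact, the forecast of 2.20 Å for C3-C8 came out 0.08 Å too long, which counts as a hit. The other new contact shows an N2-C6 distance of 2.25 Å. The forecast of 2.60 Å for N2-C6 came out 0.35 Å too long. For reference, the ring once closed has a C3-C8 distance of 1.54 Å at the product end of the path and an N2-C6 distance of 1.48 Å.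

Then the energy. A convention to fix: unless something else is named, an energy here is an electronic energy at ωB97M-V/def2-TZVP on geometries from B3LYP-D3(BJ)/def2-SVP in the gas phase, and a barrier is counted from the complex of the two partners. The distortion picture is worth keeping: the electronic distortion energy of partner A at B3LYP-D3(BJ)/def2-SVP in the gas phase, 24.2 kcal/mol, is larger than that of partner B, 9.0 kcal/mol. Against that cost stands an electronic interaction energy of -19.0 kcal/mol between the two distorted partners at the transition state at B3LYP-D3(BJ)/def2-SVP in the gas phase. The climb itself comes out as a barrier of 23.8 kcal/mol in electronic energy above the complex of the two partners at ωB97M-V/def2-TZVP//B3LYP-D3(BJ)/def2-SVP in the gas phase. Checked against that number, the blind forecast of 21.0 kcal/mol for the barrier in electronic energy above the complex of the two partners at ωB97M-V/def2-TZVP//B3LYP-D3(BJ)/def2-SVP in the gas phase came out 2.8 kcal/mol too low. The path ends with a reaction energy of -21.2 kcal/mol in electronic energy between the minima at the two ends of the path at ωB97M-V/def2-TZVP//B3LYP-D3(BJ)/def2-SVP in the gas phase.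

Where along the path does the saddle point sit? A definition is needed here: the charges are IAO charges and the bond orders are of Wiberg's kind, in the IAO basis, at B3LYP-D3(BJ)/def2-SVP. Bond by bond, C3-C8 stands at 43% of its change in bond order at the transition state, and N2-C6 stands at 32% of its change in bond order. Over the pair, the two forming bonds have made 37% of their change in bond order on average. Regarding the position, the blind forecast that the transition state would be central does not hold: this is an early transition state.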